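Start with what the drawing shows. In `N#C[C@H:3]1[CH:7]=[CH:8][CH:6]=[CH:9]1` a five-membered carbon ring carries a cyano group on C3, and C3 also holds the hydrogen H3. C3 is the only ring carbon with four single bonds. Its two ring neighbours are C7 and C9, and each of them is one end of a double bond. In the product `N#C[C:3]1=[CH:7][CH:8]=[CH:6][CH2:9]1` the cyano group still stands on C3, but the former H3 now sits on C9.

What has to happen to get from one drawing to the other? H3-C3 breaks and H3-C9 forms, so the hydrogen moves to the neighbouring ring carbon. The double bonds have to move round as well. C3-C7 rises to a double bond, C7-C8 drops to a single bond, C8-C6 rises to a double bond, and C6-C9 drops to a single bond. The cyano group ends on a double-bonded carbon, whose double bond is conjugated with the other double bond of the ring.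

How high is the saddle point of this hydrogen shift, and how much does the answer depend on who is asked? Before any energy can be trusted its convention has to be known: energies are given in electronic energy at B3LYP-D3(BJ)/def2-SVP in the gas phase, unless something else is named, and a barrier is counted from the reactant at its lowest located minimum. The geometries of the saddle point and of the minima on both sides were optimised at that level, and every other level is a single point on them. For the climb the calculation gives a 22.7 kcal/mol barrier in electronic energy above the reactant at its lowest located minimum at B3LYP-D3(BJ)/def2-SVP in the gas phase. For the other side of the hill it gives a reaction energy of -8.9 kcal/mol in electronic energy between the separate, relaxed molecules of the two sides at B3LYP-D3(BJ)/def2-SVP in the gas phase.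

What does a second functional make of the same step? With one basis set the calculation gives a 24.6 kcal/mol barrier in electronic energy above the reactant at its lowest located minimum at M06-2X/6-31G(d)//B3LYP-D3(BJ)/def2-SVP in the gas phase. Against the geometry's own level, going from B3LYP-D3(BJ)/def2-SVP to M06-2X/6-31G(d)//B3LYP-D3(BJ)/def2-SVP, in electronic energy in the gas phase, raises the barrier, counted from the reactant at its lowest located minimum, by 1.8 kcal/mol. The matching energy of the step is a reaction energy of -7.3 kcal/mol in electronic energy between the separate, relaxed molecules of the two sides at M06-2X/6-31G(d)//B3LYP-D3(BJ)/def2-SVP in the gas phase.

And the same functional with the other basis set? Here the calculation gives a 22.0 kcal/mol barrier in electronic energy above the reactant at its lowest located minimum at M06-2X/def2-SVP//B3LYP-D3(BJ)/def2-SVP in the gas phase. As for the shift, going from B3LYP-D3(BJ)/def2-SVP to M06-2X/def2-SVP//B3LYP-D3(BJ)/def2-SVP, in electronic energy in the gas phase, moves the barrier, counted from the reactant at its lowest located minimum, by 0.7 kcal/mol, which counts as about the same. Alongside it stands a reaction energy of -7.1 kcal/mol in electronic energy between the separate, relaxed molecules of the two sides at M06-2X/def2-SVP//B3LYP-D3(BJ)/def2-SVP in the gas phase.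

One functional is still to be asked. It yields a 23.1 kcal/mol barrier in electronic energy above the reactant at its lowest located minimum at ωB97X-D/def2-SVP//B3LYP-D3(BJ)/def2-SVP in the gas phase, and the calculation pairs this with a reaction energy of -7.7 kcal/mol in electronic energy between the separate, relaxed molecules of the two sides at ωB97X-D/def2-SVP//B3LYP-D3(BJ)/def2-SVP in the gas phase. As for the shift, going from B3LYP-D3(BJ)/def2-SVP to ωB97X-D/def2-SVP//B3LYP-D3(BJ)/def2-SVP, in electronic energy in the gas phase, moves the barrier, counted from the reactant at its lowest located minimum, by 0.4 kcal/mol, which counts as about the same.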